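What the forecaster had: the structures, the bonds that change, the level, the medium and the question asked. What it lacked: every number of the calculation. The step as drawn is `CC(C)[N:5]=[N+:8]=[N-:3].O=[N+]([O-])[C:6]1=[CH:9]CCC1>>CC(C)[N:5]1[N:8]=[N:3][C@:6]2([N+](=O)[O-])CCC[C@H:9]12`. The step drawn here, read from left to right, is a 1,3-dipolar cycloaddition of an azide to an alkene. Partner A is `CC(C)[N:5]=[N+:8]=[N-:3]`, which bears N3, N5 and N8, and partner B is `O=[N+]([O-])[C:6]1=[CH:9]CCC1`, which bears C6 and C9.

Reading the drawing first. In partner A the chain of three nitrogens runs N5, N8, N3, and N5 carries the branched propyl group. N8 has the formal plus charge and N3 the formal minus charge. In partner B the nitro group is attached to C6, and C6 and C9 are the two alkene carbons of a ring of five carbons. Two bonds form, N5-C9 and N3-C6, and the product holds a new ring of five atoms. N5-N8 drops to a single bond, and C9-C6 drops to a single bond. C6 keeps the nitro group and C9 keeps its hydrogen, so both end with four neighbours.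

From these structures the forecaster reasoned that the nitro group would make the alkene poor in electrons. It reasoned that the main orbital contact would run from the filled orbital of the azide to the empty orbital of the alkene. It expected the empty orbital to be largest on C9 and the filled orbital to be largest on N5. N5-C9 should therefore be the shorter contact at the saddle. N3-C6 should trail it, because the overlap should be weaker and the nitro group should get in the way at C6.

The nitro group should help the climb compared with a plain alkene. The substituted cyclic alkene and the group on N5 should add cost, and both ring carbons would have to start to pyramidalize. The forecaster concluded that this balance would fix its figure for the barrier. A reaction releasing plenty of energy should pull the saddle toward the reactants. It expected large bonding changes at the saddle, so it judged the transition state central.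

Now the calculation. Conventions for everything below: the level is ωB97M-V/def2-TZVP//B3LYP-D3(BJ)/def2-SVP in the gas phase, the energies are given in electronic energy and a barrier is counted from the separated molecules, unless something else is named. The whole step comes with a reaction energy of -33.8 kcal/mol between the separate, relaxed molecules of the two sides, in electronic energy at ωB97M-V/def2-TZVP//B3LYP-D3(BJ)/def2-SVP in the gas phase. The climb comes out as a barrier of 12.8 kcal/mol above the separated molecules, in electronic energy at ωB97M-V/def2-TZVP//B3LYP-D3(BJ)/def2-SVP in the gas phase. The blind forecast of 17.5 kcal/mol for the barrier in electronic energy above the separated molecules at ωB97M-V/def2-TZVP//B3LYP-D3(BJ)/def2-SVP in the gas phase came out 4.7 kcal/mol too high.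

The frontier orbitals come next, with the HOMO of partner A at -6.9 eV at B3LYP-D3(BJ)/def2-SVP and the LUMO of partner A at -0.7 eV at B3LYP-D3(BJ)/def2-SVP. Beside them stand the HOMO of partner B at -7.7 eV at B3LYP-D3(BJ)/def2-SVP and the LUMO of partner B at -2.4 eV at B3LYP-D3(BJ)/def2-SVP. The gap from the HOMO of partner B to the LUMO of partner A at B3LYP-D3(BJ)/def2-SVP, 7.0 eV, is larger than the gap from the HOMO of partner A to the LUMO of partner B at B3LYP-D3(BJ)/def2-SVP, 4.5 eV.

On to the geometry. Along the path the bonds change in one stage. The optimised structure has an N5-C9 distance of 2.05 Å at the transition state. The forecast of 2.05 Å for N5-C9 came out exactly right, which counts as a hit. The other forming bond comes with an N3-C6 distance of 2.26 Å. The forecast of 2.45 Å for N3-C6 came out 0.19 Å too long. For scale, the ring bonds finish with an N5-C9 distance of 1.47 Å at the product end of the path and an N3-C6 distance of 1.48 Å.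

A note on terms: by bond order is meant the Wiberg bond order in the IAO basis, by charge the IAO charge, at B3LYP-D3(BJ)/def2-SVP. The forming bonds carry an N5-C9 bond order of 0.39 at the transition state and an N3-C6 bond order of 0.28. The bonds of the two partners carry an N5-N8 bond order of 1.42, a C9-C6 bond order of 1.43 and an N8-N3 bond order of 2.15. Charge moves between the partners as well: partner A has given up 0.07 e of charge at the transition state, and partner B has taken up 0.07 e of charge at the transition state.

How far have the forming bonds come? N5-C9 has made 40% of its change in bond order at the transition state, and N3-C6 has made 28% of its change in bond order. The two forming bonds have made 34% of their change in bond order on average. The blind forecast that the transition state would be central does not hold: this is an early transition state.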